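A: Start with what is drawn. The reactant is `C[O:7][CH2:4][C@H:8](C)[N:9](C)N`. C4 is a methylene carbon that bears the methoxy oxygen O7. Its neighbour C8 is a stereocentre with a methyl group and the nitrogen N9. N9 itself carries a methyl group and an amino group.

B: And the product?

A: `C[O:7][C@H:8](C)[CH2:4][N:9](C)N`. The two heteroatoms have changed places on the two adjacent carbons. C4-N9 forms and C8-O7 forms, while C4-O7 breaks and C8-N9 breaks. Nothing leaves the molecule. At the transition state the reacting atoms form a ring of four atoms.

B: What would someone say who had only these drawings?

A: The forecaster reasoned that N9 is the stronger nucleophile of the two migrating atoms and that the methoxy group is the readier leaving group. It expected the nitrogen lone pair to reach for C4 and push O7 off, with O7 swinging onto C8 only afterwards. C4-N9 should therefore change before C8-O7. The forecaster pictured a stage of nitrogen migration and then a stage of oxygen migration, and it expected no true intermediate between them.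

B: And the position of the saddle point, and its height?

A: The forecaster thought that at the saddle point the nitrogen would already be bridging and the oxygen would be in transfer, so it expected a late transition state. It argued that a charge-separated four-centre arrangement with nothing around to stabilise it, and two polar bonds to saturated carbon to break, should cost a great deal of energy.

B: Then let us walk the path. Conventions, please.

A: Two of them. On energies: unless something else is named, an energy here is an electronic energy at B3LYP-D3(BJ)/def2-SVP in the gas phase, and a barrier is counted from the minimum at the reactant end of the path. On bonds: by bond order is meant the Wiberg bond order in the IAO basis.

B: Where do the four atoms stand at the start of the stretch that matters?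

A: Look at the two contacts across the ring against the two bonds still in place: 2% into the stretch of the path in which the bonds change, the electronic energy at B3LYP-D3(BJ)/def2-SVP in the gas phase stands at 27.5 kcal/mol above the minimum at the reactant end of the path; C4-N9 is 2.16 Å long (bond order 0.07), C8-O7 is 2.44 Å long (0.01), C4-O7 is 1.63 Å long (0.83), C8-N9 is 1.48 Å long (0.93).

B: Next I would watch both bonds at C4 and compare them with both bonds at C8. What does the top of the path look like?

A: There, 49% into that stretch the energy stands at 81.4 kcal/mol; C4-N9 is 1.61 Å long (bond order 0.73), C8-O7 is 2.34 Å long (0.11), C4-O7 is 2.29 Å long (0.13), C8-N9 is 1.66 Å long (0.68).

B: Where does that put the saddle point within the bond changes?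

A: The transition state comes at 49% of the stretch of the path in which the bonds change. On its position, the blind forecast that the transition state would be late does not hold: judged by how far the bond changes have come, the transition state is central.

B: Do the two new bonds come in turn?

A: Each has its own halfway mark. C4-N9 reaches half of its change at 35% of the stretch of the path in which the bonds change, and C8-O7 reaches half of its change at 74% of that stretch. As to the sequence, the blind forecast that C4-N9 would change before C8-O7 along the path holds: along the path C4-N9 changes before C8-O7.

B: Does the profile then split into separate parts?

A: The forecast that the path would run in two stages does not hold: the path runs in one stage.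

B: That leaves the height.

A: The climb along this path comes out as an 81.4 kcal/mol barrier in electronic energy above the minimum at the reactant end of the path at B3LYP-D3(BJ)/def2-SVP in the gas phase. A single-point energy on the same geometries yields an 80.8 kcal/mol barrier in electronic energy above the minimum at the reactant end of the path at ωB97M-V/def2-TZVP//B3LYP-D3(BJ)/def2-SVP in the gas phase.

B: And against the number given from the drawings alone?

A: For the barrier, the blind forecast of 52.0 kcal/mol for the barrier in electronic energy above the minimum at the reactant end of the path at B3LYP-D3(BJ)/def2-SVP in the gas phase was 29.4 kcal/mol too low.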